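What could a forecaster see here, and what not? It had the structures, the list of bonds that change, the level and the medium, and it had no energy, length or bond order from the calculation. The reaction as drawn is `[H]/N=[C:7](\N)[O:8]N.CC[CH3:1]>>[H]/N=[C:7](\N)[CH2:1]CC.N[OH:8]`. Partner A is `CC[CH3:1]`, which bears C1 and H1, and partner B is `[H]/N=[C:7](\N)[O:8]N`, which bears C7 and O8. C1 is an end carbon of the three-carbon chain and carries H1. C7 carries two nitrogens and O8, and O8 carries a nitrogen of its own. Four bonds change: C1-C7 and H1-O8 form, while C1-H1 and C7-O8 break. The reacting atoms form a ring of four atoms at the transition state.

What can be argued from that much? The forecaster reasoned that C1 had no acidifying neighbour. It reasoned that O8 was a poor proton acceptor. The forecaster concluded that H1 would have to move in the same motion that closed the new carbon-carbon bond and opened the carbon-oxygen bond. The forecaster pictured four atoms locked in a small ring with a hydrogen bridging two of them. It expected the neighbouring groups to help only a little. It judged that this ring would govern the barrier, and it put a figure on that barrier. The forecaster thought that the nitrogen on O8 would weaken the carbon-oxygen bond somewhat. It expected that bond to be stretched at the transition state. H1 should sit between C1 and O8, with the new oxygen-hydrogen bond still long. Bond making and breaking should stay in rough balance, and that balance should give a central transition state.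

The height of the barrier is the first thing to test, and a height needs its terms fixed: the level is ωB97M-V/def2-TZVP//B3LYP-D3(BJ)/def2-SVP in the gas phase and the energies are given in electronic energy, unless something else is named; a barrier is counted from the separated molecules. A first figure is an 85.1 kcal/mol barrier in electronic energy above the separated molecules at B3LYP-D3(BJ)/def2-SVP in the gas phase. The second figure is a 92.1 kcal/mol barrier in electronic energy above the separated molecules at ωB97M-V/def2-TZVP//B3LYP-D3(BJ)/def2-SVP in the gas phase. The blind forecast of 68.0 kcal/mol for the barrier in electronic energy above the separated molecules at ωB97M-V/def2-TZVP//B3LYP-D3(BJ)/def2-SVP in the gas phase was 24.1 kcal/mol too low.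

What does it cost to bring each partner to the geometry of the transition state? The electronic distortion energy of partner B at B3LYP-D3(BJ)/def2-SVP in the gas phase, 64.1 kcal/mol, is larger than that of partner A, 22.2 kcal/mol. And what do the partners contribute once they meet? The calculation has an electronic interaction energy of -1.3 kcal/mol between the two distorted partners at the transition state at B3LYP-D3(BJ)/def2-SVP in the gas phase. Which pairing of frontier orbitals lies nearer? The gap from the HOMO of partner A to the LUMO of partner B at B3LYP-D3(BJ)/def2-SVP, 9.9 eV, is larger than the gap from the HOMO of partner B to the LUMO of partner A at B3LYP-D3(BJ)/def2-SVP, 8.4 eV.

A barrier alone says nothing about the geometry, and so the lengths have to be examined one bond at a time. Take the carbon-oxygen bond that must open. The reactant end has C7-O8 at 1.36 Å at the reactant end of the path, and the optimised transition state has C7-O8 at 1.90 Å at the transition state. The forecast of 1.95 Å for C7-O8 was 0.05 Å too long, which counts as a hit.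

Now the bond that O8 makes to the travelling hydrogen. The path ends with H1-O8 at 0.97 Å at the product end of the path, and the transition state has H1-O8 at 1.32 Å at the transition state. The forecast of 1.30 Å for H1-O8 was 0.02 Å too short, which counts as a hit.

What of the other two bonds? The hydrogen's old bond runs from C1-H1 at 1.10 Å at the reactant end of the path to C1-H1 at 1.32 Å at the transition state. The new carbon-carbon bond stands at C1-C7 at 2.04 Å, and the path ends with C1-C7 at 1.52 Å at the product end of the path.

Lengths of different bonds cannot be compared directly, and a common scale is needed to ask how far each change has gone. Here by bond order is meant the Wiberg bond order in the IAO basis, by charge the IAO charge, at B3LYP-D3(BJ)/def2-SVP. On the breaking side, C7-O8 stands at 63% of its change in bond order at the transition state, and C1-H1 stands at 58% of its change in bond order. On the forming side, C1-C7 stands at 38% of its change in bond order, and H1-O8 stands at 34% of its change in bond order. Over all four, the four forming and breaking bonds have made 48% of their change in bond order on average. The blind forecast that the transition state would be central holds: the transition state is central.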